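`C[SiH:6](C)[CH2:3]/[CH:5]=[CH:2]/c1ccccc1>>C[SiH:6](C)[C@@H:2](c1ccccc1)[CH:5]=[CH2:3]`

`CC(C)(C)/[CH:2]=[CH:5]/[CH2:3][SiH:6](C)C>>CC(C)(C)[C@H:2]([SiH:6](C)C)[CH:5]=[CH2:3]`

Each of the two reactions drawn here, read from left to right, is a 1,3-silyl shift of an allylsilane.

The one change between the two structures sits on C2: the phenyl member has a phenyl ring there, the tert-butyl member a tert-butyl group. The rest of each reactant is the same. A dimethylsilyl group, Si6 with two methyl groups and one hydrogen, is attached to the methylene carbon C3; C3 is bonded to C5, and C5 is joined to C2 by a double bond. C5 and C2 each carry one hydrogen. In both reactions Si6-C3 breaks and Si6-C2 forms. C5-C2 drops to a single bond and C3-C5 rises to a double bond. The hydrogen and the two methyl groups stay on Si6. The varied group stands directly on a reacting atom: C2 is the carbon that gains the bond to silicon. Each product has a vinyl group, C5 doubly bonded to the methylene end C3, attached to C2. C2 then bears four different groups: one hydrogen, the vinyl group, the dimethylsilyl group and the varied group. The drawing gives this carbon one definite configuration. The phenyl member's product has the phenyl ring and silicon on the same carbon; the tert-butyl member's product has the tert-butyl group and silicon on the same carbon.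

A barrier means, for both members, the height above the reactant at its lowest located minimum; each structure is the one optimised at B3LYP-D3(BJ)/def2-SVP, whatever the level of its energy; a gap is called only where it is larger than 1.0 kcal/mol; the numbers compared are electronic energies in the gas phase.

For the phenyl member the barrier at B3LYP/def2-SVP is 50.8 kcal/mol, for the tert-butyl member it is 55.0 kcal/mol: the phenyl member has the lower barrier, by 4.2 kcal/mol.

At B3LYP-D3(BJ)/def2-SVP one finds a barrier of 48.3 kcal/mol for the phenyl member and of 52.1 kcal/mol for the tert-butyl member: the phenyl member has the lower barrier, by 3.8 kcal/mol.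

The change from B3LYP/def2-SVP to B3LYP-D3(BJ)/def2-SVP moves the phenyl member's barrier by -2.5 kcal/mol and the tert-butyl member's by -2.9 kcal/mol; with its sign, as the tert-butyl member's barrier less the phenyl member's, the gap reads +4.2 kcal/mol and then +3.8 kcal/mol: a move of 0.4 kcal/mol.

For the 245 pairs counted in this class, which 186 reactions make up, the sizes of the moves have these medians: 2.0 kcal/mol for a barrier, 0.4 kcal/mol for a gap; for eight of ten gaps the move is 0.8 kcal/mol or less; among the 158 pairs with a called gap at B3LYP/def2-SVP the order is the same at B3LYP-D3(BJ)/def2-SVP for 145, the other way round for none and too close to call for 13; this pair is one of those counted.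

With a further pair of the class in view, the gap at B3LYP-D3(BJ)/def2-SVP is estimated as the gap at B3LYP/def2-SVP, plus or minus 0.8 kcal/mol in eight cases of ten; against a gap's 0.4 kcal/mol, a barrier's own median move is 2.0 kcal/mol: twice as much or more; the 0.8 kcal/mol comes from the spread of the gaps' moves and says nothing of the error of either level.

Worked on this pair: a move of 0.4 kcal/mol, within the allowance of 0.8 kcal/mol; and the order stands: the lower barrier is the phenyl member's at B3LYP/def2-SVP and at B3LYP-D3(BJ)/def2-SVP.

How often such an estimate holds was counted on some computed cases of the class; for further cases it may hold less often.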